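On the left of `c1ccc([N+:4](=[CH2:7])[O-:3])cc1.O=C1OC[CH:5]=[CH:9]1>>O=C1OC[C@@H:5]2[CH2:7][N:4](c3ccccc3)[O:3][C@H:9]12`, N4 of `[CH2:7]=[N+:4]([O-:3])c1ccccc1` carries a phenyl group and is bonded to O3 and to C7, a methylene end; the drawing places a formal positive charge on N4, a formal negative charge on O3 and a double bond between N4 and C7. The other molecule, `O=C1[CH:9]=[CH:5]CO1`, is a five-membered lactone whose ring holds a double bond between C5 and C9. C9 is bonded directly to the carbonyl carbon of the lactone, and C5 to the ring's methylene carbon, which in turn is bonded to the ring oxygen. C5 and C9 each bear one hydrogen, and C7 bears two. As drawn, from left to right, this step is a 1,3-dipolar cycloaddition of a nitrone to an alkene. Two bonds form: the new bond C7-C5 joins the methylene end to one alkene carbon, and the new bond O3-C9 joins the oxygen to the other. C7-N4 drops to a single bond, and C5-C9 drops to a single bond. The product, `O=C1OC[C@@H:5]2[CH2:7][N:4](c3ccccc3)[O:3][C@H:9]12`, is drawn with neutral N4 and O3. Its new five-membered ring consists of C5, C7, N4, O3 and C9, and it is fused to the lactone ring at C5 and C9. Both of these carbons are drawn as stereocentres in the product, whereas the two reactants hold none. The level is B3LYP-D3(BJ)/def2-SVP throughout, and the kind of energy is electronic; the structures are the gas-phase ones throughout, and a solvent model is laid on them in single-point calculations; a barrier is counted from the separated molecules. From a conductor-like polarizable continuum model of acetonitrile to the SMD (solvation model based on density) continuum model of acetonitrile this step's barrier goes from 3.1 kcal/mol to 2.7 kcal/mol: a change of -0.4 kcal/mol. Across the 513 steps counted in this class, the shift of the barrier has -0.6 kcal/mol as its median and -1.0 kcal/mol to -0.1 kcal/mol as the span of eight in ten; this step belongs to those counted and lies within that span. Should a further step of the class come up, take 0.6 kcal/mol off its barrier in the conductor-like model of acetonitrile to estimate the one in the SMD model of acetonitrile; that estimate has a margin of 0.5 kcal/mol, the span's greatest distance from the median; the margin is on the shift alone, not on how true either model is; more than half of the median shift is margin here (0.5 kcal/mol of 0.6 kcal/mol): the direction carries to a further step, the size much less so. Worked through for this step, 3.1 kcal/mol less 0.6 kcal/mol equals 2.5 kcal/mol, while the SMD model of acetonitrile gives 2.7 kcal/mol; the two lie 0.2 kcal/mol apart, inside the margin; had nothing been taken off, 0.4 kcal/mol would lie between the two. On the same geometries the more reliable ωB97M-V/def2-TZVP puts this step's gas-phase barrier 7.3 kcal/mol higher than B3LYP-D3(BJ)/def2-SVP does.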